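Look at the drawing with me, and ask what sits at each reacting atom: `C=CC[N+:1](=[CH2:7])[O-:6].C/[CH:5]=[CH:4]/[N+](=O)[O-]>>C=CC[N:1]1[CH2:7][C@@H:4]([N+](=O)[O-])[C@H:5](C)[O:6]1`. As drawn, from left to right, this step is a 1,3-dipolar cycloaddition of a nitrone to an alkene.

What do you have on the left? One molecule is the nitrone: N1 carries an allyl group, a double bond to the methylene end C7, and the oxygen O6, with a formal positive charge on N1 and a formal negative charge on O6. The other is nitropropene, an alkene drawn trans. Which group stands where on it? C4 bears the nitro group and one hydrogen, and C5 bears the methyl group and one hydrogen.

And on the right? You have one molecule, an isoxazolidine, whose five-membered ring runs N1, C7, C4, C5, O6 and back to N1. Which bonds are new? Two bonds form: C7-C4 links the methylene end to the carbon with the nitro group, and O6-C5 links the oxygen to the carbon with the methyl group. What is gone? No bond breaks in the drawing, but C7-N1 drops to a single bond, and C4-C5 drops to a single bond. N1 and O6 carry no formal charge on the product side. C4 and C5 are stereocentres there, each drawn with a set configuration.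

The comparison is of electronic energies in the gas phase; the geometries come from B3LYP-D3(BJ)/def2-SVP and stay the same at both levels; by reaction energy is meant the difference between the separate, relaxed molecules of the two sides. At M06-2X/def2-TZVP this step's reaction energy is -33.3 kcal/mol; at ωB97M-V/def2-TZVP it is -34.7 kcal/mol, a shift of -1.4 kcal/mol. In this class, with 482 steps counted, the median shift is -1.6 kcal/mol, with eight of ten between -2.5 kcal/mol and -0.8 kcal/mol; this step, one of those counted, lies inside that span. As to a further step of the class, take 1.6 kcal/mol off its reaction energy at M06-2X/def2-TZVP to estimate the one at ωB97M-V/def2-TZVP, with a margin of 0.9 kcal/mol, that span's farthest reach from its median; the margin is on the shift between the two levels alone, not on how accurate either level is. On this step: -33.3 kcal/mol less 1.6 kcal/mol gives -34.9 kcal/mol, where ωB97M-V/def2-TZVP gives -34.7 kcal/mol, a gap of 0.2 kcal/mol, inside the margin.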